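`[CoH:4]<-1(<-[C-:5]#[O+])(<-[CH2:6]=[CH:2]1[C@](CCC=C(C)C)(C)OCC#C)(<-[P:1](c1ccccc1)(c1ccccc1)c1ccccc1)<-[C-]#[O+]`

You asked what happens to the propargyl ether of linalool on cobalt. Its vinyl group, C2-C6, is the part bound to Co4, and it hangs from a quaternary carbon that also carries a methyl group, the propargyloxy group and a chain ending in a trisubstituted alkene. Neither the alkyne nor that chain-end alkene touches the metal in the drawing. Here is the step, from the cobalt hydride alkene complex to the cobalt alkyl complex: `[CoH:4]<-1(<-[C-:5]#[O+])(<-[CH2:6]=[CH:2]1[C@](CCC=C(C)C)(C)OCC#C)(<-[P:1](c1ccccc1)(c1ccccc1)c1ccccc1)<-[C-]#[O+]>>[Co:4](<-[C-]#[O+])(<-[C-:5]#[O+])(<-[P:1](c1ccccc1)(c1ccccc1)c1ccccc1)[C@H:2]([CH3:6])[C@@](C)(CCC=C(C)C)OCC#C`. Take the notation first. An arrow in the drawing marks a ligand atom that lends electrons to the metal, and arrows from neighbouring carbons stand together for one side-on hold. The step is a hydride shift from cobalt to the end carbon of a bound alkene. At the start Co4 carries triphenylphosphine and two carbon monoxide ligands. The hydride H4 sits on the same metal, and in the end drawing C2 carries Co4 while C6 has become a methyl group. Both geometries and energies come from a neural network potential named OrbMol v2; OrbMol v2 imitates ωB97M-V/def2-TZVPD, and a small network trained at that level on like steps corrected energies and geometries alike. Which contacts change along the way? C6-H4 forms, and Co4-H4 and Co4-C6 pass into an agostic contact. Does the end drawing tell the whole story? The drawing leaves it out, but at the end H4 and C6 are still held by Co4, an agostic contact. How do the groups stand around the metal? The alkene starts lined up with the bond from Co4 to H4, and at the start P1 stands opposite H4 on Co4, and at the end it still stands opposite H4. Which spin state applies? The complex was taken as a singlet at all three points. Now follow the shape through the three points. C6-H4 moves from 1.64 Å at the saddle to 1.23 Å in the product form, and Co4-H4 passes from 1.47 Å in the reactant form to 1.48 Å at the saddle point and to 1.60 Å in the product form. At the saddle point Co4-C6 is 2.11 Å; it is 2.16 Å in the reactant form and 2.12 Å in the product form. In the reactant form C2-C6 is 1.37 Å, at the transition state 1.40 Å, in the product form 1.46 Å, and Co4-C2 is 2.11 Å at the transition state and 2.01 Å in the product form. Co4-P1 passes from 2.21 Å in the reactant form to 2.19 Å in the transition structure and to 2.16 Å in the product form, and Co4-C5 moves from 1.76 Å in the reactant form to 1.78 Å at the saddle point and to 1.81 Å in the product form. Then come the energies. Numbers mean gas-phase electronic energy, measured from the starting form. The hydrogen shift has a barrier of 1.9 kcal/mol. One starting conformer lies behind the barrier. The end lies 1.4 kcal/mol below the start, and in one direction, forward or back, the barrier lies near the error of the method. Zero-point energy is left out of the electronic energies, and a hydrogen moves in this step. Were other arrangements tried? Forms with the ligands rearranged were not computed, and no other reactive group of the molecule was tested. Only this step of the cycle was computed. The calculation did not choose which carbon ends on cobalt; the drawing set it.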